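`C[C@@H:3]1[CH:8]=[C:9](F)[CH2:1][S:2]1(=O)=O>>C/[CH:3]=[CH:8]/[C:9](F)=[CH2:1].O=[S:2]=O`

`CC(=O)OC[C:9]1=[CH:8][C@H:3](C)[S:2](=O)(=O)[CH2:1]1>>CC(=O)OC[C:9](/[CH:8]=[CH:3]/C)=[CH2:1].O=[S:2]=O`

The pair shown is made of two reactions of a single class: from left to right as drawn, a cheletropic loss of sulfur dioxide from a 3-sulfolene to a diene each time.

The single change between the two structures is the group on C9: the fluoro member carries a fluorine atom there, the acetoxymethyl member an acetoxymethyl group. Each left-hand side is one molecule built on a five-membered ring. That ring runs from S2 through C1, C9, C8 and C3 and back to S2, with a double bond between C8 and C9. Each right-hand side is two molecules: sulfur dioxide, which holds S2, and an open-chain diene, in which C1, C9, C8 and C3 stand in a row. In both members the bonds C3-S2 and C1-S2 are gone on the right-hand side. C3-C8 rises to a double bond, C9-C1 rises to a double bond, and C8-C9 drops to a single bond. The changed group therefore sits on an atom whose bonds change, on both sides. On the left-hand side C9 is bonded to C1, which carries S2. On the right-hand side C9 is an inner carbon of the diene, bonded to C8 and C1. In the acetoxymethyl member, the group's methylene carbon is the atom on C9, and its ester part lies beyond that carbon.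

Which member has the lower, that is the more negative, reaction energy is said only for differences above 1.0 kcal/mol; one definition serves both members: right-hand side less left-hand side, taken between the separate, relaxed molecules of the two sides; the level B3LYP-D3(BJ)/def2-SVP and electronic energy are common to the four reaction energies; the structures of reactants and products were optimised once, in the gas phase, and both media use them.

For the reaction energy in the gas phase the calculation returns 3.5 kcal/mol for the fluoro member and 8.8 kcal/mol for the acetoxymethyl member: the fluoro member is lower in reaction energy by 5.3 kcal/mol.

In a conductor-like polarizable continuum model of toluene the fluoro member shows a reaction energy of 4.9 kcal/mol, the acetoxymethyl member one of 10.6 kcal/mol; the fluoro member's reaction energy is the lower of the two, by 5.7 kcal/mol.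

On paper, the acetoxymethyl member's reaction forwards and the fluoro member's backwards add up to an exchange, whose energy is the acetoxymethyl member's reaction energy less the fluoro member's.

From the gas phase to the conductor-like model of toluene, +1.4 kcal/mol is the shift of the fluoro member's reaction energy and +1.8 kcal/mol that of the acetoxymethyl member's; the difference between the two changes by 0.4 kcal/mol, from +5.3 kcal/mol to +5.7 kcal/mol.

The count for this class covers 365 pairs built from 285 reactions: by size, reaction energies shift by 1.7 kcal/mol in the median and differences change by 0.2 kcal/mol; eight in ten differences change by no more than 0.5 kcal/mol; of 269 pairs with a lower member in the gas phase, that member is still the lower in the conductor-like model of toluene in 262, the other one in none, and the call is too close in 7; this pair was itself counted.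

If the pair is a new one of this class, the difference in the conductor-like model of toluene can be put equal to the one in the gas phase, a rule that is off by 0.5 kcal/mol or less eight times out of ten; the ranking is kept in 262 of 269 ranked pairs; the 0.2 kcal/mol of a difference compares with 1.7 kcal/mol for a reaction energy on its own: at least double; whether the continuum model is right in itself, these counts do not say.

This pair: a change of 0.4 kcal/mol in the difference, within the 0.5 kcal/mol that covers eight pairs in ten; the fluoro member stays the lower member, in the gas phase and in the conductor-like model of toluene.

How often such an estimate holds was counted on some computed cases of the class; for further cases it may hold less often.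

With the geometries unchanged, a better level, ωB97M-V/def2-TZVP, gives gas-phase reaction energies of +13.1 kcal/mol for the fluoro member and +17.7 kcal/mol for the acetoxymethyl member.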